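Notes to self: five alkynes, one partner. Begin with the difluoromethyl member, `C[CH:8]=[N+:1]=[N-:7].FC(F)[C:9]#[CH:5]>>C[C@@H:8]1[N:1]=[N:7][C:9](C(F)F)=[CH:5]1`, and the isobutyl member, `C[CH:8]=[N+:1]=[N-:7].CC(C)C[C:9]#[CH:5]>>CC(C)C[C:9]1=[CH:5][C@@H:8](C)[N:1]=[N:7]1`.

Read the drawings. In both, `C[CH:8]=[N+:1]=[N-:7]` meets a terminal alkyne, and two bonds form: C8-C5 and N7-C9. At the transition state the reacting atoms form a ring of five atoms. In the drawn product, C8, N1, N7, C9 and C5 make up a ring. C8-N1 drops to a single bond. C5-C9, a triple bond in the alkyne, stands as a double bond in the product. N1 and N7 carry formal charges in `CC=[N+]=[N-]`, and both are neutral as drawn in the product.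

All five members share this and differ in one place: the group on C9, the alkyne carbon that bonds to N7. C5 keeps its hydrogen throughout, and the partner is the same each time.

Sort the groups as drawn. Two are rings joined to C9 through a ring carbon: 4-pyridyl in `C#Cc1ccncc1` and oxazol-2-yl in `C#Cc1ncco1`. In the oxazol-2-yl ring, that carbon stands between nitrogen and oxygen. Three are joined through a saturated carbon. In the difluoromethyl group it bears two fluorines. In the dimethoxymethyl group of `C#CC(OC)OC` it bears two oxygens. In the isobutyl group it is a methylene, and its neighbour carries two methyl groups.

Open questions: how high is each barrier, and what else changes from member to member along with it?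

A note for later me: unless something else is named, barriers are counted from the separated molecules and given in electronic energy, in the gas phase, at ωB97M-V/def2-TZVP//B3LYP-D3(BJ)/def2-SVP. Now the heights. In rising order of the barrier in electronic energy above the separated molecules at ωB97M-V/def2-TZVP//B3LYP-D3(BJ)/def2-SVP in the gas phase: the difluoromethyl member, 10.1 kcal/mol; the oxazol-2-yl member, 11.6 kcal/mol, and the 4-pyridyl member, 12.5 kcal/mol, and the dimethoxymethyl member, 12.5 kcal/mol, about the same; the isobutyl member, 14.8 kcal/mol. The calculation gives a range of 4.7 kcal/mol between the lowest and the highest value of the barrier in electronic energy above the separated molecules at ωB97M-V/def2-TZVP//B3LYP-D3(BJ)/def2-SVP in the gas phase in the series.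

Next, the saddle point itself. By bond order is meant the Wiberg bond order in the IAO basis, at B3LYP-D3(BJ)/def2-SVP. The transition state is early in all five members. How long is the forming bond C8-C5 at that point? In rising order of the length of C8-C5 at the transition state: the 4-pyridyl member, 2.17 Å, and the oxazol-2-yl member, 2.17 Å, about the same; the difluoromethyl member, 2.23 Å, and the isobutyl member, 2.23 Å, and the dimethoxymethyl member, 2.24 Å, about the same.

How evenly do the two new bonds change? In rising order of the synchronicity at the transition state: the 4-pyridyl member, 0.66, and the oxazol-2-yl member, 0.67, about the same; the difluoromethyl member, 0.78, and the dimethoxymethyl member, 0.82, and the isobutyl member, 0.83, about the same.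

Which of the two has come further in the ring-bearing members? C8-C5 is further along than N7-C9 at the transition state of the oxazol-2-yl member. In numbers, C8-C5 has made 32% of its change in bond order at the transition state of the oxazol-2-yl member, and N7-C9 has made 16% of its change in bond order. Then the other ring: at the transition state of the 4-pyridyl member, C8-C5 is further along than N7-C9, and on average the two forming bonds stand at 24% of their change in bond order at the transition state of the 4-pyridyl member.

And the three groups joined through a saturated carbon? With the difluoromethyl group, C8-C5 has made 29% of its change in bond order at the transition state of the difluoromethyl member, and N7-C9 has made 19% of its change in bond order. With the dimethoxymethyl group, C8-C5 has made 29% of its change in bond order at the transition state of the dimethoxymethyl member, and N7-C9 has made 20% of its change in bond order. With the isobutyl group, C8-C5 has made 29% of its change in bond order at the transition state of the isobutyl member, and N7-C9 has made 21% of its change in bond order.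

Last quantity: the two ends of the reaction, with the product ring closed. For the difluoromethyl group the calculation has a reaction energy for the difluoromethyl member of -62.6 kcal/mol in electronic energy between the separate, relaxed molecules of the two sides at ωB97M-V/def2-TZVP//B3LYP-D3(BJ)/def2-SVP in the gas phase. The ring-bearing pair comes with a reaction energy for the oxazol-2-yl member of -61.8 kcal/mol in electronic energy between the separate, relaxed molecules of the two sides at ωB97M-V/def2-TZVP//B3LYP-D3(BJ)/def2-SVP in the gas phase, and a reaction energy for the 4-pyridyl member of -60.1 kcal/mol in electronic energy between the separate, relaxed molecules of the two sides at ωB97M-V/def2-TZVP//B3LYP-D3(BJ)/def2-SVP in the gas phase. The dimethoxymethyl group has a reaction energy for the dimethoxymethyl member of -60.5 kcal/mol in electronic energy between the separate, relaxed molecules of the two sides at ωB97M-V/def2-TZVP//B3LYP-D3(BJ)/def2-SVP in the gas phase. The isobutyl group has a reaction energy for the isobutyl member of -59.2 kcal/mol in electronic energy between the separate, relaxed molecules of the two sides at ωB97M-V/def2-TZVP//B3LYP-D3(BJ)/def2-SVP in the gas phase.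

Does the reaction energy go along with the barrier here?

Among the five members, in every pair that differs in both, the lower barrier in electronic energy above the separated molecules at ωB97M-V/def2-TZVP//B3LYP-D3(BJ)/def2-SVP in the gas phase goes with the lower reaction energy between the separate, relaxed molecules of the two sides; in two further pairs the barrier differs though the reaction energy does not.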